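Start with what you can read off the drawing: `C[C:4]#[N+:5][CH2-:1].COC[C:3](C)=[CH2:9]>>COC[C@@:3]1(C)[CH2:1][N:5]=[C:4](C)[CH2:9]1`. Take the left-hand partner, `[CH2-:1][N+:5]#[C:4]C`, and put your finger on C1. You see a methylene end with a formal negative charge, and it is bonded to N5, which carries the formal positive charge. N5 is joined to C4 by a triple bond, and C4 bears a methyl group. Now the right-hand partner, `[CH2:9]=[C:3](C)COC`. C3 and C9 share the double bond. C9 is a bare methylene end, while C3 bears a methyl group and a methoxymethyl group, so the ether oxygen sits one carbon away from C3. The step drawn here, read from left to right, is a 1,3-dipolar cycloaddition of a nitrile ylide to an alkene.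

Read the two sides against each other and you can name the changes. Two bonds form: C4-C9 and C1-C3. C9-C3 drops to a single bond. The product, `COC[C@@:3]1(C)[CH2:1][N:5]=[C:4](C)[CH2:9]1`, holds a five-membered ring. Walk round it and you meet C3, C1, N5, C4 and C9. N5 is doubly bonded to C4 there, C4 keeps its methyl group, and C3 carries four carbons: its methyl group, its methoxymethyl group, C1 and C9.

That leaves the path itself for you to follow, and you need two conventions for it. The setting, unless another is named: electronic energy, B3LYP-D3(BJ)/def2-SVP, the gas phase, with a barrier measured from the complex of the two partners. The bond orders are of Wiberg's kind, in the IAO basis.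

Where does the transition state lie? Early or late is judged here by the bond orders: on average the two forming bonds have come 23% of their way at the transition state (early under 40%, late over 60%), which makes it early; the place on the way, in per cent of the stretch, is a second measure. How high does it stand? The climb comes out as a 9.4 kcal/mol barrier in electronic energy above the complex of the two partners at B3LYP-D3(BJ)/def2-SVP in the gas phase. Beside it, the calculation has an 11.4 kcal/mol barrier in electronic energy above the complex of the two partners at ωB97M-V/def2-TZVP//B3LYP-D3(BJ)/def2-SVP in the gas phase. Which of the two new bonds has come further at that point? C4-C9 and C1-C3 are about equally far along at the transition state.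

Now put your eye on C4 and C9, and on C1 and C3: at 50% of the stretch of the path in which the bonds change, the electronic energy at B3LYP-D3(BJ)/def2-SVP in the gas phase is 8.3 kcal/mol above the complex of the two partners, with C4-C9 at 2.30 Å (bond order 0.36), C1-C3 at 2.41 Å (0.33). The path has a single stage. Do C4-C9 and C1-C3 change together or one after the other? Along the path C4-C9 and C1-C3 change together. At what place does each of them reach the middle of its change? C4-C9 reaches half of its change at 59% of the stretch of the path in which the bonds change, and C1-C3 reaches half of its change at 60% of that stretch.

Stay with C4-C9 and C1-C3: at 97% of the stretch of the path in which the bonds change, the electronic energy at B3LYP-D3(BJ)/def2-SVP in the gas phase is 44.4 kcal/mol below the complex of the two partners, with C4-C9 at 1.72 Å (bond order 0.93), C1-C3 at 1.73 Å (0.90). The point at 97% of that stretch is not the path's end: its energy stands 20.7 kcal/mol above the minimum at the product end of the path. The calculation gives a -65.1 kcal/mol reaction energy in electronic energy between the minima at the two ends of the path at B3LYP-D3(BJ)/def2-SVP in the gas phase. B3LYP-D3(BJ)/def2-SVP puts this step's reaction energy too high: on the same geometries ωB97M-V/def2-TZVP gives -72.9 kcal/mol.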